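Exam question: how does the step `C[C:3]([N+](=O)[O-])=[CH2:1].O=[N+]([O-])c1cccc([C:8](=[O:10])[O:4][OH:2])c1>>C[C@@:3]1([N+](=O)[O-])[CH2:1][O:2]1.O=[N+]([O-])c1cccc([C:8]([OH:10])=[O:4])c1` run from its reactant end to its product end, and in what order do its bonds change?

Three bonds have to be made, C1-O2, C3-O2 and H2-O10, and two have to be broken, O2-H2 and O2-O4. In the same step C1-C3 drops to a single bond, O4-C8 rises to a double bond and C8-O10 drops to a single bond. As drawn, from left to right, this step is an epoxidation of an alkene by a peracid (the Prilezhaev reaction).

The alkene is `C[C:3]([N+](=O)[O-])=[CH2:1]`: C1 is a methylene end, and C3 carries a methyl group and a nitro group. The peracid is `O=[N+]([O-])c1cccc([C:8](=[O:10])[O:4][OH:2])c1`: O2 carries H2 and is joined to O4, O4 is joined to C8, and C8 carries O10 as its carbonyl oxygen and stands on a benzene ring with a nitro group. C1 and C3 both end up bound to O2, so a ring closes. The product `C[C@@:3]1([N+](=O)[O-])[CH2:1][O:2]1` holds a three-membered ring. H2 leaves O2 for O10, and O4 stays on C8 as the carbonyl oxygen of `O=C(O)c1cccc([N+](=O)[O-])c1`.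

A word on terms: by bond order is meant the Wiberg bond order in the IAO basis. Energies need a convention as well: unless something else is named, barriers are counted from the complex of the two partners and given in electronic energy, in the gas phase, at B3LYP-D3(BJ)/def2-SVP.

The atom to watch is O2, with its bonds to C1, C3, H2 and O4, and next to it the link H2-O10. At 3% of the stretch of the path in which the bonds change, the electronic energy at B3LYP-D3(BJ)/def2-SVP in the gas phase is 10.3 kcal/mol above the complex of the two partners, with C1-O2 at 2.50 Å (bond order 0.04), C3-O2 at 2.60 Å (0.03), H2-O10 at 1.74 Å (0.10), O2-H2 at 0.99 Å (0.75), O2-O4 at 1.43 Å (0.95).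

Where does the transition state lie? 49% of the stretch of the path in which the bonds change lies before the transition state. Is that early or late? Early or late is judged here by the bond orders: on average the several forming and breaking bonds have come 31% of their way at the transition state (early under 40%, late over 60%), which makes it early; the place on the way, in per cent of the stretch, is a second measure. How high is the barrier? The calculation gives a barrier of 25.3 kcal/mol in electronic energy above the complex of the two partners at B3LYP-D3(BJ)/def2-SVP in the gas phase. Beside it stands a barrier of 32.5 kcal/mol in electronic energy above the complex of the two partners at ωB97M-V/def2-TZVP//B3LYP-D3(BJ)/def2-SVP in the gas phase. As for its form, the path runs in one stage.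

Look next at O2-O4 and C1-O2. At 50% of the stretch of the path in which the bonds change, the electronic energy at B3LYP-D3(BJ)/def2-SVP in the gas phase is 25.3 kcal/mol above the complex of the two partners, with C1-O2 at 1.91 Å (bond order 0.42), C3-O2 at 2.12 Å (0.28), H2-O10 at 1.56 Å (0.18), O2-H2 at 1.03 Å (0.68), O2-O4 at 1.85 Å (0.49). The point at 50% of that stretch is not the path's end: its energy stands 78.6 kcal/mol above the minimum at the product end of the path. The path has a reaction energy that comes to -53.3 kcal/mol in electronic energy between the minima at the two ends of the path at B3LYP-D3(BJ)/def2-SVP in the gas phase.

Do the bonds change together or one after the other? Along the path O2-H2 lags behind O2-O4, and along the path C1-O2 changes before H2-O10. How far along the stretch does each bond on the oxygen O2 reach its halfway mark? O2-O4 is half changed at 50% of the stretch of the path in which the bonds change, C1-O2 is half changed at 52% of that stretch, and C3-O2 is half changed at 68% of that stretch. How do the two bonds at H2 relate? Along the path H2-O10 and O2-H2 change together.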